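Ring first: at the saddle point of `C[C:8]1=[N+:4]([O-:5])CCC1.C/[CH:3]=[CH:2]\C(F)(F)F>>C[C@:8]12CCC[N:4]1[O:5][C@H:2](C(F)(F)F)[C@@H:3]2C`, the reacting atoms form a ring of five atoms, C8, N4, O5, C2 and C3. As drawn, from left to right, this step is a 1,3-dipolar cycloaddition of a nitrone to an alkene. Reading the drawing, the left partner `C[C:8]1=[N+:4]([O-:5])CCC1` has C8 and N4 bonded in a five-membered ring. C8 carries a methyl group, N4 bears the positive charge, and O5 on N4 bears the negative one. In the alkene `C/[CH:3]=[CH:2]\C(F)(F)F`, C3 carries a methyl group and C2 the trifluoromethyl group. Two bonds form: C8-C3 forms and O5-C2 forms. C8-N4 drops to a single bond, and C3-C2 drops to a single bond, as `C[C@H]1[C@@H](C(F)(F)F)ON2CCC[C@]12C` shows. This saddle point is exo, with the methyl group on the alkene as the reference group.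

I have the saddle point and the minima on both sides optimised at B3LYP-D3(BJ)/def2-SVP, and every other level here is a single point on those geometries. How high is the barrier at the geometry's own level, and what is the reaction energy? What does each other level give for both, and how far does each barrier lie from the reference?

Convention for these notes: unless the sentence names something else, read every energy as electronic energy at B3LYP-D3(BJ)/def2-SVP in the gas phase and every barrier as measured from the separated molecules.

Start at the geometry's own level, which has a barrier of 8.8 kcal/mol in electronic energy above the separated molecules at B3LYP-D3(BJ)/def2-SVP in the gas phase. For the overall step, the calculation has a -23.8 kcal/mol reaction energy in electronic energy between the separate, relaxed molecules of the two sides at B3LYP-D3(BJ)/def2-SVP in the gas phase.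

Now the three levels that share one basis set, taken one functional after another. First comes a barrier of 19.6 kcal/mol in electronic energy above the separated molecules at B3LYP/6-31G(d)//B3LYP-D3(BJ)/def2-SVP in the gas phase. With B3LYP-D3(BJ)/def2-SVP as the reference, B3LYP/6-31G(d)//B3LYP-D3(BJ)/def2-SVP gives a barrier, counted from the separated molecules, that is 10.8 kcal/mol higher, in electronic energy in the gas phase. The step itself comes to a -15.0 kcal/mol reaction energy in electronic energy between the separate, relaxed molecules of the two sides at B3LYP/6-31G(d)//B3LYP-D3(BJ)/def2-SVP in the gas phase.

Second in this group is a barrier of 9.1 kcal/mol in electronic energy above the separated molecules at B3LYP-D3(BJ)/6-31G(d)//B3LYP-D3(BJ)/def2-SVP in the gas phase. With B3LYP-D3(BJ)/def2-SVP as the reference, B3LYP-D3(BJ)/6-31G(d)//B3LYP-D3(BJ)/def2-SVP moves the barrier, counted from the separated molecules, by no more than 0.3 kcal/mol, in electronic energy in the gas phase: the two values count as about the same. For the step, this entry pairs with a -24.8 kcal/mol reaction energy in electronic energy between the separate, relaxed molecules of the two sides at B3LYP-D3(BJ)/6-31G(d)//B3LYP-D3(BJ)/def2-SVP in the gas phase.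

The third functional brings a barrier of 9.5 kcal/mol in electronic energy above the separated molecules at M06-2X/6-31G(d)//B3LYP-D3(BJ)/def2-SVP in the gas phase. With B3LYP-D3(BJ)/def2-SVP as the reference, M06-2X/6-31G(d)//B3LYP-D3(BJ)/def2-SVP moves the barrier, counted from the separated molecules, by no more than 0.7 kcal/mol, in electronic energy in the gas phase: the two values count as about the same. Its figure for the step is a -34.9 kcal/mol reaction energy in electronic energy between the separate, relaxed molecules of the two sides at M06-2X/6-31G(d)//B3LYP-D3(BJ)/def2-SVP in the gas phase.

Last, one functional in two basis sets. The first basis set gives a barrier of 7.8 kcal/mol in electronic energy above the separated molecules at PBE0-D3(BJ)/def2-SVP//B3LYP-D3(BJ)/def2-SVP in the gas phase. With B3LYP-D3(BJ)/def2-SVP as the reference, PBE0-D3(BJ)/def2-SVP//B3LYP-D3(BJ)/def2-SVP moves the barrier, counted from the separated molecules, by no more than 1.0 kcal/mol, in electronic energy in the gas phase: the two values count as about the same. Alongside it stands a -30.2 kcal/mol reaction energy in electronic energy between the separate, relaxed molecules of the two sides at PBE0-D3(BJ)/def2-SVP//B3LYP-D3(BJ)/def2-SVP in the gas phase.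

The second basis set gives a barrier of 14.0 kcal/mol in electronic energy above the separated molecules at PBE0-D3(BJ)/def2-TZVP//B3LYP-D3(BJ)/def2-SVP in the gas phase. With B3LYP-D3(BJ)/def2-SVP as the reference, PBE0-D3(BJ)/def2-TZVP//B3LYP-D3(BJ)/def2-SVP gives a barrier, counted from the separated molecules, that is 5.2 kcal/mol higher, in electronic energy in the gas phase. The step closes the list with a -23.5 kcal/mol reaction energy in electronic energy between the separate, relaxed molecules of the two sides at PBE0-D3(BJ)/def2-TZVP//B3LYP-D3(BJ)/def2-SVP in the gas phase.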